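Student: How high is the barrier when `O=CC[C@H]1CN1` rearranges to `C=CCNC=O`, and what does the transition state look like?

Tutor: Let me begin with what a forecaster thought on seeing nothing but the two structures. The forecaster pictured the formyl group sliding across from carbon to nitrogen within a closed cycle of four atoms. It reasoned that a shift of this kind should be electronically unfavourable. The forecaster argued that cutting a carbon-carbon bond and a ring carbon-nitrogen bond in one go would make the saddle point costly. It also reasoned that opening the three-membered ring and gaining an amide-type bond should release energy, and that this release should take something off the barrier. The barrier was still expected to be high, since the forecaster thought that bringing the formyl carbon within reach of the nitrogen would be geometrically demanding. For the new bond to nitrogen the forecaster expected a long distance at the saddle point, since it thought the lone pair would engage the carbonyl carbon only in part. The opening ring bond should, in the forecaster's view, be stretched but less extended than that. Bond making and bond breaking were expected to be comparably advanced, so the forecaster guessed a central transition state.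

Now to the structures themselves, with labels: `O=[CH:1][CH2:5][C@H:3]1C[NH:4]1>>O=[CH:1][NH:4]C[CH:3]=[CH2:5]`. The reactant carries a formyl group on the methylene carbon C5, and C5 is attached to C3 of a three-membered ring that contains N4. In the product the formyl carbon C1 sits on N4. C1-N4 forms, C1-C5 breaks, and C3-N4 breaks, which opens the ring. C5-C3 rises to a double bond. At the transition state the reacting atoms form a ring of four atoms, and the path has a single stage.

Start with the geometry of the new bond. In the optimised saddle point we find C1-N4 measuring 1.59 Å at the transition state, against C1-N4 measuring 1.36 Å at the product end of the path. On that distance, the blind forecast of 2.02 Å for C1-N4 at the transition state was 0.43 Å too long.

The ring bond comes next. It starts with C3-N4 measuring 1.47 Å at the reactant end of the path and the saddle point has C3-N4 measuring 1.80 Å at the transition state. The forecast of 1.95 Å for C3-N4 was 0.15 Å too long, which counts as a hit. The third bond, the one from the formyl carbon to the methylene carbon, goes from C1-C5 measuring 1.52 Å at the reactant end of the path to C1-C5 measuring 1.83 Å at the transition state.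

Your question about the height needs a convention, stated once: barriers are counted from the minimum at the reactant end of the path; unless something else is named they are given in electronic energy, in the gas phase, at ωB97M-V/def2-TZVP//B3LYP-D3(BJ)/def2-SVP. The calculation then gives a 50.1 kcal/mol barrier in electronic energy above the minimum at the reactant end of the path at ωB97M-V/def2-TZVP//B3LYP-D3(BJ)/def2-SVP in the gas phase. As to the height, the blind forecast of 52.0 kcal/mol for the barrier in electronic energy above the minimum at the reactant end of the path at ωB97M-V/def2-TZVP//B3LYP-D3(BJ)/def2-SVP in the gas phase was 1.9 kcal/mol too high, which counts as a hit. The step as a whole has a -21.9 kcal/mol reaction energy in electronic energy between the minima at the two ends of the path at ωB97M-V/def2-TZVP//B3LYP-D3(BJ)/def2-SVP in the gas phase.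

What remains is how far the bonds have come at the saddle point. One more definition is needed: by bond order is meant the Wiberg bond order in the IAO basis, by charge the IAO charge, at B3LYP-D3(BJ)/def2-SVP. For the new bond, C1-N4 has made 62% of its change in bond order at the transition state. For the two breaking bonds, C1-C5 has made 39% of its change in bond order, and C3-N4 has made 47% of its change in bond order. On average the three forming and breaking bonds stand at 49% of their change in bond order, and the computed structure has a synchronicity of 0.87 at the transition state. Concerning the place of the saddle point along the path, the blind forecast that the transition state would be central holds: the saddle point is central.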